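In `COC(=O)[N-:5][N+:3](C)=[CH2:9]`, N5 carries an acyl group, N3 carries a methyl group and C9 is a methylene end. In the alkyne `FC(F)C[C:1]#[CH:6]`, C6 is the terminal carbon and C1 bears the difluoroethyl group. The reaction as drawn, `COC(=O)[N-:5][N+:3](C)=[CH2:9].FC(F)C[C:1]#[CH:6]>>COC(=O)[N:5]1[N:3](C)[CH2:9][C:1](CC(F)F)=[CH:6]1`, forms two bonds, C9-C1 and N5-C6.

What is changed? The acyl group on N5 ends in a methoxy group in one member and in a trifluoromethyl group in the other, `C[N+:3](=[CH2:9])[N-:5]C(=O)C(F)(F)F`. The varied group stands on the carbonyl carbon attached to N5. That carbon is no reacting atom, and neither is the group on it. The alkyne is the same in both members.

What should the change do to the barrier? From the structures one would expect the methoxy group to leave N5 with more electron density. The forecaster reasoned that the trifluoromethyl group would pull density from N5 into the acyl group and stabilise the starting molecule. The main interaction should run from the filled orbital of that molecule to the empty orbital of the alkyne. The forecaster expected the methoxy member to have the lower barrier. The forecaster judged the size of the gap from the place of the group, remote from the reacting atoms.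

Unless the sentence names something else, read every energy as electronic energy at ωB97M-V/def2-TZVP on geometries from B3LYP-D3(BJ)/def2-SVP in the gas phase and every barrier as measured from the separated molecules. On the direction of the effect, the blind forecast that the methoxy member would have the lower barrier holds: the barrier in electronic energy above the separated molecules at ωB97M-V/def2-TZVP//B3LYP-D3(BJ)/def2-SVP in the gas phase for the trifluoromethyl member, 12.2 kcal/mol, is higher than that for the methoxy member, 6.3 kcal/mol. The blind forecast of 2.0 kcal/mol for the gap by which the methoxy member would lie below the other, both barriers taken in electronic energy above the separated molecules at ωB97M-V/def2-TZVP//B3LYP-D3(BJ)/def2-SVP in the gas phase, came out 3.9 kcal/mol too small. In the calculation, the barrier in electronic energy above the separated molecules at ωB97M-V/def2-TZVP//B3LYP-D3(BJ)/def2-SVP in the gas phase of the trifluoromethyl member lies 5.9 kcal/mol above that of the methoxy member.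

What happens at the forming bonds? The acyl group stands on N5. The next bond to ask about is N5-C6. For this bond, N5-C6 at the transition state of the trifluoromethyl member, 2.28 Å, is longer than that bond at the transition state of the methoxy member, 2.21 Å. The other forming bond runs to the methylene end, and C9-C1 at the transition state of the trifluoromethyl member, 2.20 Å, is shorter than that bond at the transition state of the methoxy member, 2.31 Å.

How far has each bond come? Bond orders are Wiberg bond orders in the IAO basis, at B3LYP-D3(BJ)/def2-SVP. On the progress of the bonds, C9-C1 and N5-C6 are about equally far along at the transition state of the methoxy member. Across the pair, the two members are about the same in the share of its change in bond order that C9-C1 has made and the share of its change in bond order that N5-C6 has made, all at the transition state. The transition state is early in both members.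

Where does the step end? The products are `COC(=O)[N:5]1[CH:6]=[C:1](CC(F)F)[CH2:9][N:3]1C` and `C[N:3]1[CH2:9][C:1](CC(F)F)=[CH:6][N:5]1C(=O)C(F)(F)F`, and C9-N3 drops to a single bond and C1-C6 from a triple to a double bond in each. For these two products, the reaction energy in electronic energy between the separate, relaxed molecules of the two sides at ωB97M-V/def2-TZVP//B3LYP-D3(BJ)/def2-SVP in the gas phase for the trifluoromethyl member, -58.9 kcal/mol, is higher than that for the methoxy member, -67.7 kcal/mol. The method that supplied the geometries has its own pair of barriers, and the barrier in electronic energy above the separated molecules at B3LYP-D3(BJ)/def2-SVP in the gas phase for the trifluoromethyl member, 5.3 kcal/mol, is higher than that for the methoxy member, 0.4 kcal/mol.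

And the N5-C6 distance at the transition state, does it go along with the barrier here?

In this pair the lower barrier in electronic energy above the separated molecules at ωB97M-V/def2-TZVP//B3LYP-D3(BJ)/def2-SVP in the gas phase goes with the shorter N5-C6 distance at the transition state.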